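`COC(=O)[C:9]1=[C:3](OC(C)C)[CH2:8][S:7](=O)(=O)[CH2:5]1`

Let us begin with what is on the board. The ester group sits on C9 and the isopropoxy group sits on C3, and these two carbons share the ring double bond. C9 is joined to the methylene carbon C5, and C3 is joined to the methylene carbon C8. Both methylene carbons are bonded to S7, which carries two oxygens, and this closes a five-membered ring. The step as drawn is `COC(=O)[C:9]1=[C:3](OC(C)C)[CH2:8][S:7](=O)(=O)[CH2:5]1>>COC(=O)[C:9]([C:3](OC(C)C)=[CH2:8])=[CH2:5].O=[S:7]=O`.

The step drawn here, read from left to right, is a cheletropic loss of sulfur dioxide from a 3-sulfolene to a diene.

C8-S7 and C5-S7 break. C8-C3 rises to a double bond, C9-C5 rises to a double bond, and C3-C9 drops to a single bond.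

What should we make of the two groups? Stretching C8-S7 would put negative, allyl-like character on C8, and the forecaster reasoned that the ester group on C9 would accept it. Stretching C5-S7 would push that character toward C3, and the forecaster expected the alkoxy donor there to resist it. The forecaster concluded that C8-S7 should lengthen ahead of C5-S7. The forecaster reasoned that the step would have to pay for two carbon-sulfur sigma bonds and would gain only two pi bonds. It thought the ester and isopropoxy pair would help only slightly, since their two effects would act on different bonds. The forecaster expected a central transition state with both carbon-sulfur bonds partly intact, and it expected one continuous stage.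

Now we walk along the path from the reactant end. What follows is electronic energy at B3LYP-D3(BJ)/def2-SVP in the gas phase wherever nothing else is named, with each barrier counted from the minimum at the reactant end of the path. Also, the bond orders are of Wiberg's kind, in the IAO basis.

How many stages does the path have? The blind forecast that the path would run in one stage holds: the path runs in one stage.

Where does the transition state lie? The transition state lies at 52% of the stretch of the path in which the bonds change. The blind forecast that the transition state would be central holds: judged by how far the bond changes have come, the transition state is central.

Our eyes now go to C8-S7 and C5-S7: 52% into the stretch of the path in which the bonds change, the electronic energy at B3LYP-D3(BJ)/def2-SVP in the gas phase stands at 19.6 kcal/mol above the minimum at the reactant end of the path; C8-S7 is 2.09 Å long (bond order 0.49), C5-S7 is 2.45 Å long (0.28). The climb to this transition state comes out as a barrier in electronic energy above the minimum at the reactant end of the path at B3LYP-D3(BJ)/def2-SVP in the gas phase that comes to 19.6 kcal/mol. Beside it stands a barrier in electronic energy above the minimum at the reactant end of the path at ωB97M-V/def2-TZVP//B3LYP-D3(BJ)/def2-SVP in the gas phase that comes to 33.7 kcal/mol. The blind forecast of 36.0 kcal/mol for the barrier in electronic energy above the minimum at the reactant end of the path at B3LYP-D3(BJ)/def2-SVP in the gas phase lies 16.4 kcal/mol over the calculated value.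

Do C8-S7 and C5-S7 change together or one after the other? C5-S7 is half changed at 43% of the stretch of the path in which the bonds change, and C8-S7 is half changed at 59% of that stretch. At the transition state itself, C5-S7 is further along than C8-S7 at the transition state. As for the sequence, the blind forecast that C8-S7 would change before C5-S7 along the path has the numbers leaning against it: they put C5-S7 ahead, though not by enough on every measure for a firm call.

Then we come back to C8-S7 and C5-S7 once again: 98% into the stretch of the path in which the bonds change, the electronic energy at B3LYP-D3(BJ)/def2-SVP in the gas phase stands at 10.2 kcal/mol above the minimum at the reactant end of the path; C8-S7 is 2.59 Å long (bond order 0.15), C5-S7 is 2.93 Å long (0.04).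

The point at 98% of that stretch is not the path's end: its energy stands 10.2 kcal/mol above the minimum at the product end of the path. The calculation finds a reaction energy of 0.0 kcal/mol in electronic energy between the minima at the two ends of the path at B3LYP-D3(BJ)/def2-SVP in the gas phase. B3LYP-D3(BJ)/def2-SVP puts this step's reaction energy too low: on the same geometries ωB97M-V/def2-TZVP gives +13.9 kcal/mol.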